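What happens to the bonds of this molecule when it comes apart?

Let us begin with the groups that sit on and next to the reacting atoms, as the reaction draws them: `COC(=O)[C:3]1=[C:8](c2ccc(C#N)cc2)[O:5][C:10](=[O:4])[C:7]1=[O:9]>>COC(=O)[C:3]([C:8](c1ccc(C#N)cc1)=[O:5])=[C:7]=[O:9].[C-:10]#[O+:4]`. The step drawn here, read from left to right, is a loss of carbon monoxide from a furan-2,3-dione to an alpha-oxoketene.

The reactant is a five-membered ring made of C3, C8, O5, C10 and C7, and O5 is its one ring oxygen. C3 carries a methyl ester group. C8 carries a phenyl ring with a cyano group in the para position. C3 and C8 share the double bond of the ring. C10 and C7 stand side by side as two carbonyl carbons: C10 holds O4 and is bonded to the ring oxygen O5, while C7 holds O9 and is bonded to C3.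

Now take the changes one at a time. Two bonds break, O5-C10 and C10-C7, and these are both of the ring bonds at C10. C10 and O4 leave as the small product, and C10-O4 rises to a triple bond, with a formal minus charge on C10 and a formal plus charge on O4. O5-C8 rises to a double bond, and C8 becomes a ketone carbon bearing the aryl ring. C3-C8 drops to a single bond. C7-C3 rises to a double bond, and C7, with C3 and O9 as its two neighbours, is the central carbon of the ketene.

No structure was relaxed in a solvent model: each such model acts on the gas-phase geometries as they are; the barriers told here are electronic energies, all at B3LYP-D3(BJ)/def2-SVP; every barrier is taken from the reactant at its lowest located minimum. For this step the calculation gives a barrier of 29.9 kcal/mol in the gas phase and of 30.6 kcal/mol in a conductor-like polarizable continuum model of toluene: a change of +0.7 kcal/mol. Taking the 368 counted steps of the class together, the shifts centre on a median of +1.7 kcal/mol, with eight of ten inside +0.9 kcal/mol to +2.0 kcal/mol; this step is one of the counted; it lies below that span. When a further step of the class is taken up, the barrier in the conductor-like model of toluene is estimated as the one in the gas phase plus 1.7 kcal/mol, plus or minus 0.8 kcal/mol (so far does the span reach from its median); the margin speaks of the shift alone and leaves open whether the continuum model is right. Worked through for this step, 29.9 kcal/mol plus 1.7 kcal/mol equals 31.6 kcal/mol; the calculation in the conductor-like model of toluene gives 30.6 kcal/mol; the two lie 1.0 kcal/mol apart, outside the margin; with nothing added the gap would be 0.7 kcal/mol: on this step the rule does worse than leaving the barrier as it is.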